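On the board stands our step: `[Ni:5](<-[C:6]1N(c2c(cc(cc2C)C)C)CCN1c1c(cc(C)cc1C)C)([Br:2])[CH2:4][CH2:1]c1c2c(/C(=N/N=C/c3cccc(OC)c3O)C(N2)=O)c(Cl)cc1>>[NiH:5]<-1([Br:2])(<-[CH2:4]=[CH:1]1c1c2c(c(cc1)Cl)/C(=N/N=C/c1cccc(OC)c1O)C(N2)=O)<-[C:6]1N(c2c(cc(cc2C)C)C)CCN1c1c(C)cc(C)cc1C`. An arrow shows a ligand atom that lends electrons to the metal, and neighbouring carbons with arrows are held side-on as one unit. Behind energies and geometries stands a neural network potential, OrbMol v2.

We walk the starting form from its far end. A benzene ring bears a hydroxy group with a methoxy group beside it, and the ring carbon on the other side of the hydroxy carbon carries a chain of carbon, nitrogen, nitrogen and carbon, joined by alternating double and single bonds. The last carbon of that chain belongs to a five-membered lactam, where it stands next to the carbonyl carbon. The lactam is fused to a second benzene ring, and this ring bears a chlorine. The ring carbon beside the one holding the lactam nitrogen carries C1, which bears H1. From C1 we step to C4, and from C4 to Ni5. At the start Ni5 holds a dimesityl imidazolidinylidene carbene and bromide. What happens here is the loss of a beta hydrogen from a nickel alkyl to the metal. As the drawing has it, Ni5-H1 forms while C1-H1 breaks; C1 joins Ni5 as part of the bound alkene.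

The drawing leaves us some questions. Does H1 belong to C1 alone at the outset? The drawing leaves it out, but at the start H1 and C1 are already held by Ni5, an agostic contact. Which groups stand across the metal from which? At the start C4 stands across Ni5 from C6, at the end the former H1 from Br2; rearranged forms were not computed. Which spin state do we take? All three points were computed with paired spins, as a singlet.

Now the shape, with the travelling hydrogen first. How far has H1 gone by the top of the barrier? Ni5-H1 is 1.60 Å in the starting form, 1.45 Å at the top of the barrier and 1.44 Å in the final form. C1-H1 is 1.23 Å in the starting form. The saddle-point length of C1-H1 is left out, as the method fixes it less well. We turn to the alkyl carbons. In the starting form Ni5-C1 is 2.11 Å. Ni5-C4 moves from 1.89 Å in the starting form to 2.01 Å at the top of the barrier. C4-C1 is 1.47 Å in the starting form, 1.39 Å at the top of the barrier and 1.36 Å in the final form. The carbene and the bromide come last. Ni5-C6 runs from 1.95 Å through 1.89 Å at the top of the barrier to 1.85 Å. Ni5-Br2 reads 2.35 Å at the top of the barrier, against 2.30 Å in the starting form and 2.39 Å in the final form.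

We turn to the energies. OrbMol v2 approximates ωB97M-V/def2-TZVPD; a small network taught at that level on like steps corrected the electronic energies. How high is the climb? Barriers are counted from the starting form, as gas-phase electronic energy. We read a barrier that comes to 2.5 kcal/mol. One starting conformer stands behind the barrier. How do the two ends compare? The end minus the start is 0.6 kcal/mol, too little to call one the lower. How firmly can we speak of the way back? One barrier of the step, forward or back, lies near the method's error. Does a moving hydrogen change the picture? The electronic energies include no zero-point energy, while a hydrogen moves in this step. The reverse barrier stays below one kcal/mol once zero-point energy is added.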